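Bonds to make and break in `C[N+:2](C)([CH2:7][CH:5]=[CH2:1])[O-:6]>>C[N:2](C)[O:6][CH2:1][CH:5]=[CH2:7]`: C1-O6 forms and C7-N2 breaks. The step drawn here, read from left to right, is a [2,3]-Meisenheimer rearrangement of an allylic amine oxide.

Start with the reactant as drawn. The molecule is neutral overall but carries two formal charges on neighbouring atoms: plus on N2, minus on O6. N2 has four bonds: two to methyl groups, one to O6 and one to C7. O6 has a single bond, the one to N2. The allyl chain runs C7, C5, C1. C7 is the methylene end bound to nitrogen, C5 is the middle carbon with one hydrogen, and C1 is the methylene end with C5 as its one carbon neighbour. The chain's double bond is drawn between C5 and C1, and the link between C5 and C7 is drawn single. Neither side of the reaction has a ring, and both sides hold the same atoms, so the step is an isomerisation.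

The reacting atoms are N2, O6, C1, C5 and C7. C1-O6 forms, joining the oxygen to the other end of the chain. C7-N2 breaks, and that severs the nitrogen's link to the carbon it held in the reactant. C1-C5 drops to a single bond and C5-C7 rises to a double bond, so the double bond moves to the other side of C5. No hydrogen moves: C1 and C7 each keep two, and C5 keeps one. The two methyl groups stay on N2, and the bond between nitrogen and oxygen stays too.

New in the product, `[CH2:7]=[CH:5][CH2:1][O:6][N:2](C)C`: O6 bears N2 and C1, N2 is a neutral nitrogen with three bonds, C1 is a methylene bound to oxygen, C7 is the methylene end of the double bond, and no formal charge remains.

Both barriers count from the reactant at its lowest located minimum, at B3LYP-D3(BJ)/def2-SVP in the gas phase, with geometries and harmonic frequencies of that level; in this class one molecule passes through the saddle point. The energy that vibrations keep at absolute zero, the zero-point energy, differs between starting point and saddle point: that difference is added. In electronic energy 12.3 kcal/mol, with zero-point energy 10.8 kcal/mol: this reaction's correction comes to -1.5 kcal/mol. In the 33 reactions counted for this class the median correction is -1.5 kcal/mol, four in five from -1.7 kcal/mol to -0.9 kcal/mol. Taking 1.5 kcal/mol off the electronic barrier of each of these reactions gave the one with zero-point energy to within 0.6 kcal/mol in at least four cases in five: the margin to keep. 12.3 kcal/mol less 1.5 kcal/mol leaves 10.8 kcal/mol; computed: 10.8 kcal/mol; the gap, 0.0 kcal/mol, lies inside the margin. B3LYP-D3(BJ)/def2-SVP puts this step's electronic barrier too low: on the same geometries ωB97M-V/def2-TZVP gives 23.4 kcal/mol.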